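The forecaster's first thought, looking at `[H]/N=[C:9]1/[C:4](=C)[C:6](=O)[CH2:2]1`, would be of a four-membered ring that comes apart into two pieces. Let us draw the ring on the board. The ring atoms are C9, C4, C6 and C2. C9 bears the imine nitrogen, C4 bears the outer methylene group, C6 bears the carbonyl oxygen, and C2 is the one saturated ring carbon. On the product side we have `N=[C:9]=[CH2:2]` and `C=[C:4]=[C:6]=O`. So C2-C6 breaks and C9-C4 breaks, and nothing is transferred between the fragments. C2-C9 rises to a double bond, and C6-C4 rises to a double bond as well.

Now the reasoning from the structures alone. The forecaster reasoned that a ring fragmentation of this type would go through a lopsided transition state, with one ring bond stretched a good deal and the other only starting to stretch. It reasoned that the centres left by the first cleavage would be stabilised by the unsaturation next to them. The forecaster thought that stretching C2-C6 would leave an acyl-type centre at C6 next to the outer methylene group and an allyl-like centre at C2 next to the imine, so it expected this bond to be the longer of the two at the saddle point. The forecaster judged that C9-C4, joining two trigonal carbons, should be the stiffer bond, and it expected that bond to have stretched by the smaller amount. On the position, the forecaster argued that energy-rich products should push the transition state toward the product side, while it expected the surviving partial bonds to hold it back, so its guess was central. For the barrier the forecaster expected a value typical of fragmentations of four-membered ring ketones, which it thought would be brought down by the outer conjugation and pushed up by the cumulated products.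

We turn to the geometry that the calculation gives. In the ring we start from C2-C6 measuring 1.55 Å at the reactant end of the path and C9-C4 measuring 1.49 Å. The calculated saddle point shows C2-C6 at 1.74 Å and C9-C4 at 2.62 Å at the transition state. To ask how far each bond has gone we need a convention: the charges are IAO charges and the bond orders are of Wiberg's kind, in the IAO basis. In the calculation, C2-C6 has made 33% of its change in bond order at the transition state, and C9-C4 has made 84% of its change in bond order. Over both, the calculation finds that the two breaking bonds have made 58% of their change in bond order on average. The two bonds that stay in the fragments appear as C2-C9 with a bond order of 1.27 and C6-C4 with a bond order of 1.42. As for the course of the path, along the path the bonds change in one stage.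

Next we ask how high the saddle point lies, and for that we fix the terms: the level is B3LYP-D3(BJ)/def2-SVP in the gas phase and the energies are given in electronic energy, unless something else is named; a barrier is counted from the minimum at the reactant end of the path. The calculation gives a barrier of 66.9 kcal/mol in electronic energy above the minimum at the reactant end of the path at B3LYP-D3(BJ)/def2-SVP in the gas phase. For the whole step it gives a reaction energy of 43.4 kcal/mol in electronic energy between the minima at the two ends of the path at B3LYP-D3(BJ)/def2-SVP in the gas phase.

Now we go through the guesses one at a time. On the ring bond at the carbonyl carbon: the blind forecast of 2.20 Å for C2-C6 at the transition state came out 0.46 Å too long. On the ring bond between the two trigonal carbons: the forecast of 1.90 Å for C9-C4 came out 0.72 Å too short. On where the saddle point sits along the path: the blind forecast that the transition state would be central holds: the transition state is central. On the height: the blind forecast of 52.0 kcal/mol for the barrier in electronic energy above the minimum at the reactant end of the path at B3LYP-D3(BJ)/def2-SVP in the gas phase came out 14.9 kcal/mol too low.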